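`Cl[C:7]([CH:9]=[C:10]=[O:3])=[O:8].Cl[C:6]#[CH:5]>>Cl[c:7]1[cH:9][c:10](=[O:3])[cH:5][c:6](Cl)[o:8]1`

`Cl[C:7]([CH:9]=[C:10]=[O:3])=[O:8].C[Si](C)(C)[C:6]#[CH:5]>>C[Si](C)(C)[c:6]1[o:8][c:7](Cl)[cH:9][c:10](=[O:3])[cH:5]1`

As drawn, from left to right, either reaction is a [4+2] cycloaddition of an alpha-oxoketene with an alkyne to a 4H-pyran-4-one.

The one change between the chloro member and the trimethylsilyl member is the group on C6 of the alkyne: a chlorine atom in the chloro member, a trimethylsilyl group in the trimethylsilyl member. The other partner is the same in both: a ketene carrying an acid chloride. C10 is the ketene carbon, double-bonded to O3 and to C9, and C9 is joined to C7, which holds a chlorine atom and the carbonyl oxygen O8. The alkyne is terminal, with a hydrogen on C5. In both members two bonds form, O8-C6 and C10-C5, and no bond breaks as drawn. O8-C7 drops to a single bond, C7-C9 rises to a double bond and C9-C10 drops to a single bond. C6-C5, triple in the alkyne, is a double bond in the ring. The varied group stands directly on a reacting atom: C6 gains the new bond to O8. Each product has a ring of six atoms, one of them oxygen. The ring runs O8, C7, C9, C10, C5, C6, with O3 as the ketone oxygen on C10. The chloro member ends with chlorine on both C6 and C7; the trimethylsilyl member ends with chlorine on C7 and the trimethylsilyl group on C6.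

The geometries come from B3LYP-D3(BJ)/def2-SVP for both levels; the zero of both barriers is the separated molecules; two barriers that lie 1.0 kcal/mol or less apart count as too close to call; electronic energy and the gas phase apply to every barrier here.

At B3LYP-D3(BJ)/def2-SVP the barrier is 16.2 kcal/mol for the chloro member and 11.7 kcal/mol for the trimethylsilyl member; between the two lies a gap of 4.5 kcal/mol, the trimethylsilyl member being the lower.

The barriers at B3LYP-D3(BJ)/def2-TZVP are 18.5 kcal/mol for the chloro member and 15.7 kcal/mol for the trimethylsilyl member, a gap of 2.8 kcal/mol with the trimethylsilyl member as the lower.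

Set against B3LYP-D3(BJ)/def2-SVP, B3LYP-D3(BJ)/def2-TZVP moves the chloro member's barrier by +2.3 kcal/mol and the trimethylsilyl member's by +4.0 kcal/mol; the gap, the trimethylsilyl member's barrier less the chloro member's, goes from -4.5 kcal/mol to -2.8 kcal/mol: a move of 1.7 kcal/mol.

Over 301 counted pairs, made of 218 reactions of this class, 3.6 kcal/mol is the median size of a barrier's move and 0.3 kcal/mol that of a gap's; eight of ten gaps move by 0.6 kcal/mol or less; the order that is called at B3LYP-D3(BJ)/def2-SVP, in 196 pairs, stands at B3LYP-D3(BJ)/def2-TZVP in 179, is turned round in none and is too close to call in 17; the count takes in this pair too.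

Where a further pair of the class comes in, take the gap at B3LYP-D3(BJ)/def2-SVP as the estimate of the gap at B3LYP-D3(BJ)/def2-TZVP, usually to within 0.6 kcal/mol; a barrier by itself moves by 3.6 kcal/mol in the median, at least twice as far as a gap (0.3 kcal/mol); how true either level is lies outside these numbers.

For this pair the gap's move is 1.7 kcal/mol: beyond the 0.6 kcal/mol that covers eight cases of ten; the order of the two holds, with the trimethylsilyl member the lower at B3LYP-D3(BJ)/def2-SVP as at B3LYP-D3(BJ)/def2-TZVP.

How often such an estimate holds was counted on some computed cases of the class; for further cases it may hold less often.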